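Let us put the step on the board: `C/[CH:1]=[CH:3]/[CH:4]=[CH2:2].CN(C)C(=O)C[CH:6]=[O:9]>>CN(C)C(=O)C[C@@H:6]1[C@H:1](C)[CH:3]=[CH:4][CH2:2][O:9]1`. We read the groups as drawn. C1 carries a methyl group, C2 is a methylene end, and C3 and C4 stand between them. C6 is an aldehyde carbon, joined to O9 and to a methylene group that leads on to the dimethylamide group. C1-C6 forms and C2-O9 forms, and a ring of six atoms closes with O9 in it. C3-C4 rises to a double bond. C1-C3 drops to a single bond, C4-C2 drops to a single bond, and C6-O9 drops to a single bond. The step drawn here, read from left to right, is a hetero-Diels-Alder reaction of a diene with a heterodienophile.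

How high should the climb be? The forecaster reasoned that the carbon-oxygen double bond was strong and that its orbital match with a simple diene was poor. The forecaster judged that the dimethylamide group would do little to activate the aldehyde. The barrier should therefore stand above that of a comparable all-carbon cycloaddition. The forecaster expected the trade of two pi bonds for two sigma bonds to be favorable, and it reasoned that the gain would be smaller than in the all-carbon case. The forecaster argued that the lost conjugation of the diene and the lost stabilization of the carbonyl would cost something.

Unless something else is named, barriers are counted from the separated molecules and given in electronic energy, in the gas phase, at ωB97M-V/def2-TZVP//B3LYP-D3(BJ)/def2-SVP. For our saddle point the calculation gives a 23.5 kcal/mol barrier at ωB97M-V/def2-TZVP//B3LYP-D3(BJ)/def2-SVP in the gas phase, in electronic energy, above the separated molecules. On the height of that climb, the blind forecast of 28.0 kcal/mol for the barrier in electronic energy above the separated molecules at ωB97M-V/def2-TZVP//B3LYP-D3(BJ)/def2-SVP in the gas phase proved 4.5 kcal/mol too high.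

Now we walk through the kinds of energy. Next comes a 26.1 kcal/mol barrier at ωB97M-V/def2-TZVP//B3LYP-D3(BJ)/def2-SVP in the gas phase, in electronic energy with zero-point energy, above the separated molecules. Enthalpy brings a 24.8 kcal/mol barrier at ωB97M-V/def2-TZVP//B3LYP-D3(BJ)/def2-SVP in the gas phase, in enthalpy, above the separated molecules. The free energy of activation is the difference in free energy between the saddle point and the separated molecules, at a stated temperature and standard state. Here we find a 40.5 kcal/mol barrier at ωB97M-V/def2-TZVP//B3LYP-D3(BJ)/def2-SVP in the gas phase, in free energy (harmonic, 1 atm), above the separated molecules. Treating the low modes differently, we arrive at a 40.9 kcal/mol barrier at ωB97M-V/def2-TZVP//B3LYP-D3(BJ)/def2-SVP in the gas phase, in free energy (low modes after Grimme, 1 atm), above the separated molecules. Moving to the molar standard state, we write down a 38.6 kcal/mol barrier at ωB97M-V/def2-TZVP//B3LYP-D3(BJ)/def2-SVP in the gas phase, in free energy (harmonic, 1 M), above the separated molecules, and beside it a 39.1 kcal/mol barrier at ωB97M-V/def2-TZVP//B3LYP-D3(BJ)/def2-SVP in the gas phase, in free energy (low modes after Grimme, 1 M), above the separated molecules.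

Now we keep the structures and vary the method. Keeping the structures of the saddle point and of the minima on both sides as B3LYP-D3(BJ)/def2-SVP gave them, the barrier in electronic energy above the separated molecules in the gas phase is 16.1 kcal/mol at B3LYP-D3(BJ)/def2-SVP, 16.1 kcal/mol at B3LYP-D3(BJ)/6-31G(d), 22.2 kcal/mol at B3LYP-D3(BJ)/def2-TZVP and 23.5 kcal/mol at ωB97M-V/def2-TZVP. Against the geometry's own level, with B3LYP-D3(BJ)/def2-SVP as the reference, B3LYP-D3(BJ)/def2-TZVP//B3LYP-D3(BJ)/def2-SVP gives a barrier, counted from the separated molecules, that is 6.1 kcal/mol higher, in electronic energy in the gas phase. For the other basis set, from B3LYP-D3(BJ)/def2-SVP to B3LYP-D3(BJ)/6-31G(d)//B3LYP-D3(BJ)/def2-SVP the barrier, counted from the separated molecules, moves by 0.0 kcal/mol: the two values count as about the same; both barriers are in electronic energy in the gas phase.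

Last we bring in the solvent models. The barrier, counted from the separated molecules, rises by 1.4 kcal/mol on the way from the gas phase into a conductor-like polarizable continuum model of toluene, at B3LYP-D3(BJ)/def2-SVP, in electronic energy, and the barrier, counted from the separated molecules, rises by 2.2 kcal/mol on the way from the gas phase into the SMD (solvation model based on density) continuum model of toluene, at B3LYP-D3(BJ)/def2-SVP, in electronic energy. Then the other solvent: the barrier, counted from the separated molecules, rises by 2.5 kcal/mol on the way from the gas phase into a conductor-like polarizable continuum model of acetonitrile, at B3LYP-D3(BJ)/def2-SVP, in electronic energy, and the barrier, counted from the separated molecules, rises by 2.9 kcal/mol on the way from the gas phase into the SMD (solvation model based on density) continuum model of acetonitrile, at B3LYP-D3(BJ)/def2-SVP, in electronic energy.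

And where does the step lead? We find a reaction energy of -17.1 kcal/mol at B3LYP-D3(BJ)/def2-SVP in the gas phase, in electronic energy, between the minima at the two ends of the path. The calculation also has a reaction energy of -18.5 kcal/mol at ωB97M-V/def2-TZVP//B3LYP-D3(BJ)/def2-SVP in the gas phase, in electronic energy, between the minima at the two ends of the path. We note a reaction energy of -26.8 kcal/mol at ωB97M-V/def2-TZVP//B3LYP-D3(BJ)/def2-SVP in the gas phase, in electronic energy, between the separate, relaxed molecules of the two sides. The blind forecast of -17.0 kcal/mol for the reaction energy in electronic energy between the separate, relaxed molecules of the two sides at ωB97M-V/def2-TZVP//B3LYP-D3(BJ)/def2-SVP in the gas phase proved 9.8 kcal/mol too high.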